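Question: how high is the barrier for the addition of `C[CH:1]=[N+:5]=[N-:2]` to `CC(=O)C1=CC(=O)[CH:8]=[CH:6]C1=O`, and what does that figure depend on?

Begin with the groups around the reacting atoms. In the diazo compound, C1 carries a methyl group and a hydrogen and is joined to N5, which bears the formal positive charge; N2 is the terminal nitrogen with the formal negative charge. In the other partner, C8 and C6 are the two ends of a ring double bond, each with one hydrogen and each next to a ring carbonyl carbon. The acetyl group sits on the other double bond of that six-membered ring. On the way to `CC(=O)C1=CC(=O)[C@H:8]2[C@@H:1](C)[N:5]=[N:2][C@H:6]2C1=O`, C1-C8 forms and N2-C6 forms, while C8-C6 and C1-N5 each drop to a single bond. The reacting atoms C1, N5, N2, C6 and C8 close a ring of five atoms at the transition state.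

From the structures, the forecaster reasoned that the diazo compound was an electron-rich partner with its filled orbital weighted toward the carbon end. It thought that the carbonyl groups and the remote acetyl group made the ring double bond electron-poor. The forecaster expected this pairing to ease the addition, with a cost arising mainly from bending the diazo unit and pyramidalising the alkene carbons. The methyl group was thought to count for about nothing either way. For the energy of reaction, the forecaster argued that exchanging two pi bonds for two sigma bonds should release much energy, and it expected lost conjugation to take some of that back.

Now the convention: barriers are counted from the separated molecules; unless something else is named they are given in electronic energy, in the gas phase, at ωB97M-V/def2-TZVP//B3LYP-D3(BJ)/def2-SVP. The saddle point lies at a barrier in electronic energy above the separated molecules at ωB97M-V/def2-TZVP//B3LYP-D3(BJ)/def2-SVP in the gas phase that comes to 4.2 kcal/mol. Set against that value, the blind forecast of 9.0 kcal/mol for the barrier in electronic energy above the separated molecules at ωB97M-V/def2-TZVP//B3LYP-D3(BJ)/def2-SVP in the gas phase was 4.8 kcal/mol too high. The product side shows a -35.2 kcal/mol reaction energy in electronic energy between the separate, relaxed molecules of the two sides at ωB97M-V/def2-TZVP//B3LYP-D3(BJ)/def2-SVP in the gas phase. The blind forecast of -38.0 kcal/mol for the reaction energy in electronic energy between the separate, relaxed molecules of the two sides at ωB97M-V/def2-TZVP//B3LYP-D3(BJ)/def2-SVP in the gas phase was 2.8 kcal/mol too low.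

Next, the level of theory on fixed geometries: the barrier in electronic energy above the separated molecules in the gas phase, always with the saddle point and the minima on both sides as optimised at B3LYP-D3(BJ)/def2-SVP, comes to 0.6 kcal/mol at B3LYP-D3(BJ)/def2-SVP, 1.2 kcal/mol at PBE0-D3(BJ)/def2-TZVP, 3.5 kcal/mol at ωB97X-D/def2-SVP and 4.2 kcal/mol at ωB97M-V/def2-TZVP. Counted as shifts, going from B3LYP-D3(BJ)/def2-SVP to PBE0-D3(BJ)/def2-TZVP//B3LYP-D3(BJ)/def2-SVP, in electronic energy in the gas phase, moves the barrier, counted from the separated molecules, by 0.6 kcal/mol, which counts as about the same. For the range-separated functional in the same basis, going from B3LYP-D3(BJ)/def2-SVP to ωB97X-D/def2-SVP//B3LYP-D3(BJ)/def2-SVP, in electronic energy in the gas phase, raises the barrier, counted from the separated molecules, by 2.9 kcal/mol.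

The medium comes last. For acetonitrile, going from the gas phase to a conductor-like polarizable continuum model of acetonitrile at B3LYP-D3(BJ)/def2-SVP, in electronic energy, lowers the barrier, counted from the separated molecules, by 1.7 kcal/mol, and going from the gas phase to the SMD (solvation model based on density) continuum model of acetonitrile at B3LYP-D3(BJ)/def2-SVP, in electronic energy, lowers the barrier, counted from the separated molecules, by 1.4 kcal/mol. For toluene, going from the gas phase to a conductor-like polarizable continuum model of toluene at B3LYP-D3(BJ)/def2-SVP, in electronic energy, moves the barrier, counted from the separated molecules, by 0.9 kcal/mol, which counts as about the same, and going from the gas phase to the SMD (solvation model based on density) continuum model of toluene at B3LYP-D3(BJ)/def2-SVP, in electronic energy, moves the barrier, counted from the separated molecules, by 0.0 kcal/mol, which counts as about the same.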